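The groups on and next to the reacting atoms can be read off the reaction as drawn: `C/C(CC#N)=[C:1]1/[CH2:3][C:7](=O)[O:2]1>>CC(CC#N)=[C:1]=[CH2:3].O=[C:7]=[O:2]`. As drawn, from left to right, this step is a loss of carbon dioxide from a 4-alkylidene beta-lactone to an allene.

The reactant, `C/C(CC#N)=[C:1]1/[CH2:3][C:7](=O)[O:2]1`, holds a four-membered ring of three carbons and one oxygen. Within that ring, C1 carries an exocyclic carbon-carbon double bond, and the outer carbon of that bond bears a methyl group and a cyanomethyl group. C3 is a ring methylene with two hydrogens, bonded to C1 and to C7. C7 is the carbonyl carbon of the lactone; besides its exocyclic oxygen, it is bonded to the ring oxygen O2, which is also bonded to C1. On the product side stand two separate molecules. One is the allene `[CH2:3]=[C:1]=C(C)CC#N`, in which C1 is the middle carbon of the two cumulated double bonds and C3 is the methylene end. The other is carbon dioxide, `O=[C:7]=[O:2]`, made up of C7, O2 and the carbonyl oxygen of the lactone. Two bonds of the ring break: C3-C7 and O2-C1. No new bond joins atoms that stand apart in the reactant. C3-C1 rises to a double bond, and C7-O2 rises to a double bond.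

Each reaction energy is taken between the separate, relaxed molecules of the two sides; all energies are electronic energies in the gas phase; both levels are run on one set of geometries, from B3LYP-D3(BJ)/def2-SVP. This step's reaction energy is -2.2 kcal/mol at B3LYP/def2-SVP and 1.5 kcal/mol at B3LYP-D3(BJ)/def2-SVP; the shift is +3.7 kcal/mol; the reaction energy's sign turns between the two levels. For this class (60 counted steps), the median shift is +3.3 kcal/mol, with eight of ten between +2.9 kcal/mol and +4.5 kcal/mol; among those counted, this step lies inside that span. With a further step of this class in hand, the estimate of the reaction energy at B3LYP-D3(BJ)/def2-SVP is the value at B3LYP/def2-SVP plus 3.3 kcal/mol, with a margin of 1.2 kcal/mol, that span's farthest reach from its median; it is the shift's spread that the margin measures: how near either level comes to the true value is another matter. Worked on this step, -2.2 kcal/mol plus 3.3 kcal/mol makes 1.1 kcal/mol, where B3LYP-D3(BJ)/def2-SVP gives 1.5 kcal/mol; the difference, 0.4 kcal/mol, is inside the margin.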